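The case turns on two partners, each with unlike ends. The diazo compound `[CH2:2]=[N+:7]=[N-:3]` ends on one side in C2, a methylene carbon with two hydrogens, and on the other in N3, a terminal nitrogen. N7 stands between them and carries the formal positive charge, while N3 carries the formal negative one. In the alkyne `COC(=O)c1ccc([C:1]#[CH:6])cc1`, C6 bears a single hydrogen and C1 bears a benzene ring. That ring has a methyl ester group at the para position. The aryl ring is the only group on the triple bond apart from that hydrogen.

Two orientations can be drawn. In one, `[CH2:2]=[N+:7]=[N-:3].COC(=O)c1ccc([C:1]#[CH:6])cc1>>COC(=O)c1ccc([C:1]2=[CH:6][N:3]=[N:7][CH2:2]2)cc1`, the new bonds are C2-C1 and N3-C6; this is the substituted carbon at carbon path. In the other, `[CH2:2]=[N+:7]=[N-:3].COC(=O)c1ccc([C:1]#[CH:6])cc1>>COC(=O)c1ccc([C:1]2=[CH:6][CH2:2][N:7]=[N:3]2)cc1`, the new bonds are C2-C6 and N3-C1; this is the substituted carbon at nitrogen path. Each path forms two bonds and closes a five-membered ring with two adjacent nitrogens. On both paths C2-N7 drops to a single bond and C1-C6 drops from a triple to a double bond. The same atoms enter both rings, and what differs is the neighbourhood of C1: it ends up bonded to C2 and C6 on one path, to N3 and C6 on the other. How high does each barrier stand from the common zero, and how far has each new bond come at its saddle point?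

The forecaster thought that C2 would be the nucleophilic end of the dipole and that N3 would be the weaker, electrophilic end. The forecaster reasoned that the ester group would pull density out of the triple bond through the ring. The empty acceptor orbital of the alkyne should lean toward C6 and away from C1. On this reasoning C2 should pair with C6 and N3 with C1. The forecaster expected that the substituted carbon at nitrogen path would have the lower barrier. The rival path would carry a clear penalty for bringing C2 onto C1. The forecaster judged that the gap between the two barriers would be moderate.

A word on the energies: unless something else is named, barriers are counted from the separated molecules and given in electronic energy, in the gas phase, at ωB97M-V/def2-TZVP//B3LYP-D3(BJ)/def2-SVP. The blind forecast that the substituted carbon at nitrogen path would have the lower barrier holds: the barrier in electronic energy above the separated molecules at ωB97M-V/def2-TZVP//B3LYP-D3(BJ)/def2-SVP in the gas phase on the substituted carbon at nitrogen path, 15.9 kcal/mol, is lower than that on the substituted carbon at carbon path, 17.1 kcal/mol. On the size of the split, the blind forecast of 3.0 kcal/mol for the gap by which the substituted carbon at nitrogen path would lie below the other, both barriers taken in electronic energy above the separated molecules at ωB97M-V/def2-TZVP//B3LYP-D3(BJ)/def2-SVP in the gas phase, came out 1.8 kcal/mol too large, which counts as a hit.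

In the calculation, the barrier in electronic energy above the separated molecules at ωB97M-V/def2-TZVP//B3LYP-D3(BJ)/def2-SVP in the gas phase of the substituted carbon at carbon path lies 1.2 kcal/mol above that of the substituted carbon at nitrogen path, and the substituted carbon at nitrogen path is favoured over the substituted carbon at carbon path, of the paths computed.

What remains is how the two saddle points are built. At each transition state the reacting atoms form a ring of five atoms. By bond order is meant the Wiberg bond order in the IAO basis, at B3LYP-D3(BJ)/def2-SVP.

Take the path that joins C2 to C1. The optimised structure has 2.26 Å for C2-C1 and 2.27 Å for N3-C6 at the transition state of the substituted carbon at carbon path. As to bond order, C2-C1 stands at 29% of its change in bond order, and N3-C6 stands at 25% of its change in bond order. At the transition state of the substituted carbon at carbon path, C2-C1 and N3-C6 are about equally far along.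

Now the path that joins C2 to C6. Its saddle point has 2.15 Å for C2-C6 and 2.56 Å for N3-C1 at the transition state of the substituted carbon at nitrogen path. As to bond order, C2-C6 stands at 33% of its change in bond order, and N3-C1 stands at 16% of its change in bond order. C2-C6 is further along than N3-C1 at the transition state of the substituted carbon at nitrogen path.

Placed along the reaction coordinate, the transition state is early in both paths.

Beside the barriers given so far stands a second pair: the barrier in electronic energy above the separated molecules at B3LYP-D3(BJ)/def2-SVP in the gas phase on the substituted carbon at nitrogen path, 11.7 kcal/mol, is lower than that on the substituted carbon at carbon path, 14.3 kcal/mol. For the two product rings, the reaction energy in electronic energy between the separate, relaxed molecules of the two sides at ωB97M-V/def2-TZVP//B3LYP-D3(BJ)/def2-SVP in the gas phase on the substituted carbon at nitrogen path, -58.0 kcal/mol, is lower than that on the substituted carbon at carbon path, -56.5 kcal/mol.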